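`COCC(=O)[N:4]=[S@@:7](c1ccccc1)[CH2:1][CH3:6]`

What happens to the barrier of this step, and what can I carry over to a further step of its kind?

Let us start at the sulfur, with what the drawing gives us. S7 is joined to three groups: a phenyl ring, an ethyl group attached through C1, and N4. The bond to N4 is drawn double. N4 bears an acyl group, and the carbonyl carbon of that group carries a methoxymethyl group. N4 has no hydrogen in the reactant. The ethyl group has C1 as its methylene carbon, next to S7, and C6 as its methyl carbon. C6 carries three hydrogens, and H6 is the one named. The reactant has no formal charges as drawn, and S7 is drawn with a defined configuration. Here is the whole reaction: `COCC(=O)[N:4]=[S@@:7](c1ccccc1)[CH2:1][CH3:6]>>[CH2:6]=[CH2:1].COCC(=O)[NH:4][S:7]c1ccccc1`.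

As drawn, from left to right, this step is a syn elimination of a sulfilimine over five centres, the nitrogen taking the beta hydrogen, giving an alkene and a sulfenamide.

Now the bonds, one at a time. H6-C6 breaks and H6-N4 forms, and that passes H6 from carbon to nitrogen. C1-S7 breaks, and that parts the ethyl carbons from sulfur. C6-C1 rises to a double bond. Between nitrogen and sulfur, the double bond of the reactant is a single bond in the product. One molecule gives two. C1 and C6 are now the two methylene ends of ethene, each with two hydrogens. N4 now bears the former H6, the acyl group and S7, while S7 bears N4 and the phenyl ring.

In this class one molecule passes through the saddle point; level, geometries and harmonic frequencies: B3LYP-D3(BJ)/def2-SVP, gas phase; both barriers count from the reactant at its lowest located minimum. Vibrations keep half a quantum each even at absolute zero: the zero-point energy; its change on the way to the saddle point goes into the barrier. This step's barrier goes from 23.8 kcal/mol in electronic energy to 20.3 kcal/mol with zero-point energy: by -3.5 kcal/mol. Counted over 95 of the class's steps, the correction has a median of -3.7 kcal/mol; the middle four fifths reach from -3.9 kcal/mol to -3.5 kcal/mol; the step told here lies at the upper end of that range. For a further step of the class: its electronic barrier less 3.7 kcal/mol, margin 0.2 kcal/mol: enough in at least four of five counted steps. Tried on this step: 23.8 kcal/mol with 3.7 kcal/mol taken off comes to 20.1 kcal/mol; the calculation gives 20.3 kcal/mol: 0.2 kcal/mol off, inside the margin. With the geometries unchanged, a better level, ωB97M-V/def2-TZVP, gives this step an electronic barrier of 34.2 kcal/mol.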